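`CC(C)/[CH:3]=[S+:7]/[O-:9].C[C:8](C)=[CH:1]C(F)(F)F>>CC(C)[C@H:3]1[S:7][O:9][C:8](C)(C)[C@@H:1]1C(F)(F)F`

`CC(C)/[CH:3]=[S+:7]/[O-:9].C[C:8](C)=[CH:1]C=O>>CC(C)[C@@H:3]1[S:7][O:9][C:8](C)(C)[C@H:1]1C=O`

One class holds both reactions shown: taken from left to right as drawn, either one is a 1,3-dipolar cycloaddition of a sulfine (a thiocarbonyl oxide) to an alkene.

Both the trifluoromethyl member and the formyl member start from one sulfine on the left-hand side: C3 carries an isopropyl group and a hydrogen and is double-bonded to S7, and S7 carries O9, with a formal positive charge on S7 and a formal negative charge on O9. Beside it stands an alkene, C8 double-bonded to C1, with two methyl groups on C8 and one hydrogen on C1. The right-hand side of each reaction is one molecule, a five-membered ring running C3, S7, O9, C8, C1 and back to C3. That ring has two bonds which the left-hand side lacks: C3-C1 is a new bond, and O9-C8 is a new bond. The double bonds are gone: C3-S7 drops to a single bond, and C1-C8 drops to a single bond. The formal charges on S7 and O9 are gone as well. One group is changed from one member to the other: the trifluoromethyl member has a trifluoromethyl group on C1, and the formyl member has a formyl group on C1. On the left-hand side that group stands on an alkene carbon, itself an atom whose bonds change. On the right-hand side it stands on the same atom, now a ring carbon bonded to C3 and C8.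

Only the kind of energy changes; level and medium stay B3LYP-D3(BJ)/def2-SVP and the gas phase; structures are not part of the comparison: reactants and products are those of B3LYP-D3(BJ)/def2-SVP, and so are the harmonic frequencies; reaction energies are ranked with their signs, the more negative being the lower, and not ranked at 1.0 kcal/mol or less apart; either member's reaction energy is a difference between the separate, relaxed molecules of the two sides: right-hand side less left-hand side; in the free energies the temperature is 298.15 K and each molecule is an ideal gas at 1 atm; a product that is one molecule has less free motion than the two reactants had, and only the free energy counts that loss of entropy.

In electronic energy, -48.3 kcal/mol is computed as the reaction energy of the trifluoromethyl member, -41.7 kcal/mol as that of the formyl member, so that the trifluoromethyl member lies 6.6 kcal/mol lower.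

For the reaction energy in free energy the calculation returns -28.3 kcal/mol for the trifluoromethyl member and -23.0 kcal/mol for the formyl member: the trifluoromethyl member is lower in reaction energy by 5.3 kcal/mol.

The difference, the formyl member's reaction energy less the trifluoromethyl member's, is itself a reaction energy: that of a formal exchange, the formyl member's reaction run forwards and the trifluoromethyl member's run backwards.

On going from electronic energy to free energy the reaction energy of the trifluoromethyl member shifts by +20.0 kcal/mol, the one of the formyl member by +18.7 kcal/mol; the difference was +6.6 kcal/mol and becomes +5.3 kcal/mol: a change of 1.3 kcal/mol.

The count for this class covers 480 pairs built from 376 reactions: by size, reaction energies shift by 18.6 kcal/mol in the median and differences change by 0.5 kcal/mol; eight in ten differences change by no more than 1.0 kcal/mol; 374 pairs can be ranked in electronic energy, and in free energy the ranking is unchanged in 337, reversed in none and lost, as too close, in 37; that count includes this pair.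

Given a further pair from this class, the difference in electronic energy is kept as the estimate in free energy, with 1.0 kcal/mol either way covering eight cases out of ten; the ranking is kept in 337 of 374 ranked pairs; single reaction energies are shifted at least twice as much, 18.6 kcal/mol against 0.5 kcal/mol in the median; whether the harmonic treatment is right in itself, these counts do not say.

This pair: a change of 1.3 kcal/mol in the difference, outside the 1.0 kcal/mol that covers eight pairs in ten; the ranking is the same both times: the trifluoromethyl member lies lower in electronic energy and in free energy.

How often such an estimate holds was counted on some computed cases of the class; for further cases it may hold less often.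

Oxidised sulfur needs a larger basis than def2-SVP. The electronic reaction energies are better taken from ωB97M-V/def2-TZVP, which on the same geometries gives -38.9 kcal/mol for the trifluoromethyl member and -35.7 kcal/mol for the formyl member.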